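Let us put two members side by side on the board: the methoxycarbonyl member, `C=C[C:5]#[N+:2][O-:1].COC(=O)[C:9]1=[CH:4]CCC1=O>>C=C[C:5]1=[N:2][O:1][C@@H:4]2CCC(=O)[C@:9]12C(=O)OC`, and the methoxy member, `C=C[C:5]#[N+:2][O-:1].CO[C:9]1=[CH:4]CCC1=O>>C=C[C:5]1=[N:2][O:1][C@@H:4]2CCC(=O)[C@:9]12OC`. Next to them we write the methyl member, `C=C[C:5]#[N+:2][O-:1].C[C:9]1=[CH:4]CCC1=O>>C=C[C:5]1=[N:2][O:1][C@H:4]2CCC(=O)[C@@:9]12C`, and the bromo member, `C=C[C:5]#[N+:2][O-:1].O=C1CC[CH:4]=[C:9]1Br>>C=C[C:5]1=[N:2][O:1][C@H:4]2CCC(=O)[C@@:9]12Br`.

What do all four share? In each, the partner `C=C[C:5]#[N+:2][O-:1]` meets a five-membered ring ketone at its ring double bond, C9-C4. Two bonds form, C5-C9 and O1-C4, while C9-C4 drops to a single bond and C5-N2 drops from a triple to a double bond. At the transition state, the reacting atoms C5, N2, O1, C4 and C9 form a ring of five atoms in every member.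

What differs sits on one atom. C9 carries the varied group, and C9 is also the atom that takes the new bond to C5. It stands directly beside the ring ketone carbon, while C4 carries one hydrogen in every member. Now we sort the members by the atom that joins the group to C9. That atom is carbon in the methyl and methoxycarbonyl members, oxygen in the methoxy member and bromine in the bromo member. The two carbon-linked groups also differ from each other, as the methoxycarbonyl group brings a carbonyl directly onto C9.

Three questions are open. How high is the climb in each member? What else changes from member to member along with it? And how evenly do the two new bonds form?

Before any energy goes on the board, we fix our terms: barriers are counted from the separated molecules; unless something else is named they are given in electronic energy, in the gas phase, at ωB97M-V/def2-TZVP//B3LYP-D3(BJ)/def2-SVP. The climb then comes out, in the calculation, as follows: in rising order of the barrier in electronic energy above the separated molecules at ωB97M-V/def2-TZVP//B3LYP-D3(BJ)/def2-SVP in the gas phase: the methoxycarbonyl member, 7.9 kcal/mol; the bromo member, 11.3 kcal/mol, and the methyl member, 12.3 kcal/mol, about the same; the methoxy member, 14.7 kcal/mol. Across the four we are looking at a range of 6.8 kcal/mol between the lowest and the highest value of the barrier in electronic energy above the separated molecules at ωB97M-V/def2-TZVP//B3LYP-D3(BJ)/def2-SVP in the gas phase in the series. Alongside it we write a range of 6.5 kcal/mol between the lowest and the highest value of the barrier in electronic energy above the separated molecules at B3LYP-D3(BJ)/def2-SVP in the gas phase in the series.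

Now we take one quantity at a time, starting with the overall energy change between the two sides. Does it move from member to member along with the climb? In the calculation, in rising order of the reaction energy in electronic energy between the separate, relaxed molecules of the two sides at ωB97M-V/def2-TZVP//B3LYP-D3(BJ)/def2-SVP in the gas phase: the methoxycarbonyl member, -46.1 kcal/mol, and the bromo member, -45.6 kcal/mol, and the methyl member, -45.2 kcal/mol, about the same; the methoxy member, -43.1 kcal/mol.

Bond orders come next, and the bond orders are of Wiberg's kind, in the IAO basis, at B3LYP-D3(BJ)/def2-SVP. How evenly do C5-C9 and O1-C4 change in each member? Across the optimised structures, in rising order of the synchronicity at the transition state: the methoxycarbonyl member, 0.88; the bromo member, 0.96, and the methoxy member, 0.99, and the methyl member, 1.00, about the same.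

Let us stay for a moment with the methoxycarbonyl member: C5-C9 has covered 27% of the way to its product bond order at the transition state of the methoxycarbonyl member, and O1-C4 has covered 35% of the way to its product bond order. Then we turn to the bromo member. O1-C4 and C5-C9 are about equally far along at the transition state of the bromo member, and on average the two forming bonds stand at 31% of their change in bond order at the transition state of the bromo member. Over on the methoxy member, on average the two forming bonds stand at 32% of their change in bond order at the transition state of the methoxy member.

And what about the distance itself, across the forming ring? We read O1-C4 measuring 2.10 Å at the transition state of the methoxycarbonyl member and O1-C4 measuring 2.15 Å at the transition state of the bromo member. Beside them we write O1-C4 measuring 2.17 Å at the transition state of the methoxy member and O1-C4 measuring 2.20 Å at the transition state of the methyl member.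

Where on the path do these saddle points stand? The transition state is early in all four members.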